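`CO/[CH:5]=[CH:7]/[CH:6]=[CH:3]/C.C/[CH:1]=[CH:2]/[N+](=O)[O-]>>CO[C@@H:5]1[CH:7]=[CH:6][C@H:3](C)[C@@H:1](C)[C@@H:2]1[N+](=O)[O-]`

`C/[CH:3]=[CH:6]/[CH:7]=[CH:5]/CO.C/[CH:1]=[CH:2]/[N+](=O)[O-]>>C[C@@H:3]1[CH:6]=[CH:7][C@H:5](CO)[C@H:2]([N+](=O)[O-])[C@H:1]1C`

As drawn, from left to right, either reaction is a Diels-Alder reaction.

The methoxy member and the hydroxymethyl member share one dienophile: an alkene with C1 double-bonded to C2, a methyl group on C1 and a nitro group on C2. Each diene is a chain of four carbons in the order C3, C6, C7, C5, with double bonds at C3-C6 and C7-C5 and a methyl group on C3. The bond changes are the same in both members. C3-C1 forms and C5-C2 forms, and these two new bonds close the ring. No bond breaks outright. C3-C6 drops to a single bond, C7-C5 drops to a single bond, and C1-C2 drops to a single bond, while C6-C7 rises to a double bond. The one change between the members is the group on C5. In the methoxy member, C5 carries a methoxy group, attached through its oxygen. In the hydroxymethyl member, C5 carries a hydroxymethyl group, attached through its carbon. Either way, the group stands directly on a reacting atom, one that takes on a new bond. Each product is a six-membered carbon ring with one double bond, at C6-C7. It has methyl groups on C3 and C1, the nitro group on C2, and the member's own group on C5.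

The zero of both barriers is the separated molecules; the energies in both media rest on the geometries optimised in the gas phase; gaps of 1.0 kcal/mol or less are left uncalled; the numbers compared are electronic energies at B3LYP-D3(BJ)/def2-SVP. In the gas phase one finds a barrier of 7.4 kcal/mol for the methoxy member and of 4.4 kcal/mol for the hydroxymethyl member; the hydroxymethyl member's is the lower by 3.0 kcal/mol. The methoxy member's barrier stands at 7.4 kcal/mol and the hydroxymethyl member's at 5.7 kcal/mol in a conductor-like polarizable continuum model of toluene; the hydroxymethyl member's is the lower by 1.7 kcal/mol. The methoxy member's barrier moves by 0.0 kcal/mol from the gas phase to the conductor-like model of toluene, the hydroxymethyl member's by +1.3 kcal/mol: the gap (the hydroxymethyl member's barrier less the methoxy member's) goes from -3.0 kcal/mol to -1.7 kcal/mol and so moves by 1.3 kcal/mol. Across 3,493 counted pairs of 3,736 reactions in this class, the same change of medium moves a barrier by 0.4 kcal/mol in the median and a pair's gap by 0.2 kcal/mol, sizes without sign; eight of ten gaps move by 0.5 kcal/mol or less; of the 2,041 pairs whose gap is called in the gas phase, the order is kept in the conductor-like model of toluene by 1,891, turned round by none and too close to call for 150; this pair is among those counted. When a further pair of the class is taken up, what the gap is in the gas phase serves as the estimate in the conductor-like model of toluene, and 0.5 kcal/mol is what eight of ten keep within; a barrier by itself moves by 0.4 kcal/mol in the median, at least twice as far as a gap (0.2 kcal/mol); these numbers are on the change of medium alone, not on how true the continuum model is. Worked on this pair: a move of 1.3 kcal/mol, beyond the 0.5 kcal/mol that eight of ten keep; and the order stands: the lower barrier is the hydroxymethyl member's in the gas phase and in the conductor-like model of toluene.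

How often such an estimate holds was counted on some computed cases of the class; for further cases it may hold less often.

The gas-phase barriers are better taken from ωB97M-V/def2-TZVP, which on the same geometries gives 14.9 kcal/mol for the methoxy member and 13.4 kcal/mol for the hydroxymethyl member. In toluene, by the same solvent shifts as above, they become 14.9 kcal/mol for the methoxy member and 14.7 kcal/mol for the hydroxymethyl member, so there the two barriers are too close to rank.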